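`COC(=O)C[N+:1](=[CH2:6])[O-:4].CNC(=O)[CH:8]=[CH2:7]`

Look at the ring of five reacting atoms at the saddle point: N1, O4, C8, C7 and C6. Here is the reaction as drawn: `COC(=O)C[N+:1](=[CH2:6])[O-:4].CNC(=O)[CH:8]=[CH2:7]>>CNC(=O)[C@H:8]1[O:4][N:1](CC(=O)OC)[CH2:6][CH2:7]1`. The step drawn here, read from left to right, is a 1,3-dipolar cycloaddition of a nitrone to an alkene.

Walk round those atoms with me. On the left you have `[CH2:6]=[N+:1]([O-:4])CC(=O)OC`. N1 carries the formal positive charge, O4 carries the formal negative charge, and C6 is the methylene end, double-bonded to N1. N1 also bears a methylene group that leads to the methyl ester group. The other molecule, `[CH2:7]=[CH:8]C(=O)NC`, has its double bond between C7 and C8, and C8 carries the methylcarbamoyl group. What must change? Two bonds form: C6-C7 and O4-C8. C6-N1 drops to a single bond, and so does C7-C8. In the drawn product, O4 is joined to both N1 and C8, and C6 is joined to both N1 and C7. The saddle point in question is exo, with the amide carbonyl group s-cis to the C7-C8 double bond.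

The saddle point and the minima on both sides were optimised at B3LYP-D3(BJ)/def2-SVP; every other level you meet in this case is a single point on those geometries. So what do you want to know? How high is the barrier at the level of the geometry? How high is it at the other levels? What reaction energy does each level give? How far apart do the barriers stand?

Here the level is B3LYP-D3(BJ)/def2-SVP in the gas phase, energies are told in electronic energy and a barrier is measured from the separated molecules, save where something else is named. What does the level of the geometry say? The step has a barrier that comes to 0.1 kcal/mol in electronic energy above the separated molecules at B3LYP-D3(BJ)/def2-SVP in the gas phase. Is there a second place to start the count? There is, and it carries a barrier that comes to 9.2 kcal/mol in electronic energy above the complex of the two partners at B3LYP-D3(BJ)/def2-SVP in the gas phase. Counted from the complex of the two partners the barrier in electronic energy at B3LYP-D3(BJ)/def2-SVP in the gas phase is 9.1 kcal/mol higher than counted from the separated molecules. The depth of the complex is no sharp number here: in a double-zeta basis close partners borrow each other's basis functions, and that lowers both the complex and the transition state by a few kcal/mol against the separated molecules.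

Now keep the structures and turn to the other levels. Take the next one, and the step has a barrier that comes to 7.1 kcal/mol in electronic energy above the separated molecules at B3LYP/def2-SVP//B3LYP-D3(BJ)/def2-SVP in the gas phase. What about the third? There the step has a barrier that comes to 2.8 kcal/mol in electronic energy above the separated molecules at ωB97X-D/def2-SVP//B3LYP-D3(BJ)/def2-SVP in the gas phase.

Now the two sides of the drawn step. The level of the geometry assigns a reaction energy of -39.7 kcal/mol in electronic energy between the separate, relaxed molecules of the two sides at B3LYP-D3(BJ)/def2-SVP in the gas phase. Beside it stands a reaction energy of -32.5 kcal/mol in electronic energy between the separate, relaxed molecules of the two sides at B3LYP/def2-SVP//B3LYP-D3(BJ)/def2-SVP in the gas phase. The third figure for you is a reaction energy of -46.1 kcal/mol in electronic energy between the separate, relaxed molecules of the two sides at ωB97X-D/def2-SVP//B3LYP-D3(BJ)/def2-SVP in the gas phase.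

Back to the saddle point, then: how far apart do the barriers stand? With B3LYP-D3(BJ)/def2-SVP as the reference, B3LYP/def2-SVP//B3LYP-D3(BJ)/def2-SVP gives a barrier, counted from the separated molecules, that is 7.0 kcal/mol higher, in electronic energy in the gas phase. And for the remaining level? With B3LYP-D3(BJ)/def2-SVP as the reference, ωB97X-D/def2-SVP//B3LYP-D3(BJ)/def2-SVP gives a barrier, counted from the separated molecules, that is 2.7 kcal/mol higher, in electronic energy in the gas phase. Outside that comparison, ωB97M-V/def2-TZVP, which benchmarks usually find more accurate, gives this step a barrier of 6.2 kcal/mol above the separated molecules and a reaction energy of -41.6 kcal/mol on the same geometries.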